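`CC(=O)[N-:3]/[N+:6](C)=[N:1]/C.CC(C)[C:4]#[CH:7]>>CC(=O)[N:3]1[N:6](C)[N:1](C)[CH:7]=[C:4]1C(C)C`

`C/[N:1]=[N+:6](\C)[N-:3]C(=O)C(F)(F)F.CC(C)[C:4]#[CH:7]>>CC(C)[C:4]1=[CH:7][N:1](C)[N:6](C)[N:3]1C(=O)C(F)(F)F`

The two reactions drawn here belong to one class: read from left to right, each is a 1,3-dipolar cycloaddition of an azimine to an alkyne.

One group separates these two reactions: the acetyl member has an acetyl group on N3, and the trifluoroacetyl member has a trifluoroacetyl group on that same nitrogen, with three fluorines in place of the three hydrogens of the acetyl methyl. The rest of the two drawings is identical. In each member the azimine is a chain of three nitrogens: N1, N6 and N3. N1 bears a methyl group and is drawn double-bonded to N6, which bears a second methyl group and the formal plus charge. N3 carries the formal minus charge and the acyl group. The alkyne partner is terminal: C7 bears a hydrogen, and C4 bears an isopropyl group.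

Two new bonds form in both members, N1-C7 and N3-C4, and none is drawn as breaking. N1-N6 drops to a single bond, and C7-C4, a triple bond in the alkyne, is a double bond in the product. The carbonyl carbon of the varied group is bonded straight to N3, a nitrogen that gains a new bond, and the methyl or trifluoromethyl end stands on that carbonyl carbon. Each product is a neutral five-membered ring of N1, N6, N3, C4 and C7, with methyl groups on N1 and N6, the acyl group on N3, the isopropyl group on C4 and the hydrogen on C7.

The numbers compared are electronic energies in the gas phase; each structure is the one optimised at B3LYP-D3(BJ)/def2-SVP, whatever the level of its energy; the two barriers have one kind of zero: the separated molecules; at 1.0 kcal/mol or less a gap counts as too close to call.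

The acetyl member's barrier stands at 11.9 kcal/mol and the trifluoroacetyl member's at 13.1 kcal/mol at M06-2X/def2-TZVP: the two lie 1.2 kcal/mol apart, and the acetyl member has the lower barrier.

For the acetyl member the barrier at ωB97M-V/def2-TZVP is 10.4 kcal/mol, for the trifluoroacetyl member it is 11.3 kcal/mol; with 0.9 kcal/mol between the two, the barriers are too close to call.

Going from M06-2X/def2-TZVP to ωB97M-V/def2-TZVP, the barrier of the acetyl member moves by -1.5 kcal/mol, that of the trifluoroacetyl member by -1.8 kcal/mol; the gap between the two, counted as the trifluoroacetyl member's barrier less the acetyl member's, changes from +1.2 kcal/mol to +0.9 kcal/mol, by 0.3 kcal/mol.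

With 570 pairs of 377 reactions of this class counted, the median size of a barrier's move is 1.0 kcal/mol, that of a gap's move 0.4 kcal/mol; 0.8 kcal/mol or less holds for eight of ten gaps; counted over the 402 pairs whose gap is called at M06-2X/def2-TZVP: the same order at ωB97M-V/def2-TZVP in 358, the other order in none, too close to call in 44; this pair is among those counted.

Turning to a further pair of the class, the gap at ωB97M-V/def2-TZVP is usually found within 0.8 kcal/mol of the gap at M06-2X/def2-TZVP; against a gap's 0.4 kcal/mol, a barrier's own median move is 1.0 kcal/mol: twice as much or more; these numbers leave aside how near either level comes to the truth.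

Here the gap moves by 0.3 kcal/mol and so lies within the 0.8 kcal/mol that eight of ten keep; the order of the two is called at M06-2X/def2-TZVP and too close to call at ωB97M-V/def2-TZVP.

How often such an estimate holds was counted on some computed cases of the class; for further cases it may hold less often.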